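Let us put the two substrates side by side on the board: `O[c:1]1[cH:2]c[nH:4][cH:9]1` and `C[c:1]1[cH:2]c[nH:4][cH:9]1`. Both are five-membered rings with one nitrogen, N4, and the only thing we change is the group on C1, hydroxy in one, methyl in the other. The step is written out as `O[c:1]1[cH:2]c[nH:4][cH:9]1>>O[C@H:1]1[C-:2]=C[NH:4][CH+:9]1`. H2 starts on C2, the ring neighbour of C1. C2-H2 breaks and C1-H2 forms, and the three atoms make up a three-membered ring at the saddle point. The varied group thus sits directly on the atom that receives the hydrogen, next to the atom that gives it up, and next to C9, which is drawn with a positive charge in the product while C2 is drawn with a negative one.

What would we guess from the drawings alone? The forecaster reasoned that the hydroxy group donates its lone pairs into the ring of the reactant and that this stabilisation would be switched off once C1 becomes tetrahedral. It reasoned that the oxygen would then only pull density away from the bridged carbons and from C9, which should make the climb harder. The methyl group was expected to support that region by mild donation and to have had a weaker interaction with the ring to give up. Any help of the oxygen for the negative C2 was expected to be weak.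

Now we need energies: energies are given in electronic energy at ωB97M-V/def2-TZVP//B3LYP-D3(BJ)/def2-SVP in the gas phase, unless something else is named, and a barrier is counted from the minimum at the reactant end of the path. At this level of theory, the barrier of the hydroxy member lies 3.0 kcal/mol below that of the methyl member. On the order of the two, the forecast that the methyl member would have the lower barrier does not hold: the barrier for the methyl member, 82.7 kcal/mol, is higher than that for the hydroxy member, 79.7 kcal/mol. On the size of the gap, the forecast of 4.0 kcal/mol for the gap by which the methyl member would lie below the other came out 7.0 kcal/mol too large.

We turn to the two saddle points. A word on our measure: bond orders are Wiberg bond orders in the IAO basis, at B3LYP-D3(BJ)/def2-SVP. According to the calculation, the transition state is late in both members. The group stands on C1, and we ask about C1-H2 at once: the calculation finds that the two members are about the same in the C1-H2 distance and the synchronicity, all at the transition state. Within each member, C2-H2 and C1-H2 are about equally far along at the transition state of the hydroxy member, and C2-H2 and C1-H2 are about equally far along at the transition state of the methyl member. Then the bond on the neighbouring carbon: at this level C2-H2 at the transition state of the hydroxy member, 1.57 Å, is longer than that bond at the transition state of the methyl member, 1.48 Å. For the progress of the two bonds, the calculation gives that the mean share of their change in bond order that the two forming and breaking bonds have made at the transition state of the hydroxy member, 79%, is larger than that at the transition state of the methyl member, 72%. Where the step ends, at this level, the reaction energy in electronic energy between the minima at the two ends of the path at ωB97M-V/def2-TZVP//B3LYP-D3(BJ)/def2-SVP in the gas phase for the methyl member, 78.4 kcal/mol, is higher than that for the hydroxy member, 77.2 kcal/mol.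

What comes with the lower barrier in this pair?

In this pair the lower barrier at ωB97M-V/def2-TZVP goes with the longer C2-H2 distance at the transition state.

In this pair the lower barrier goes with the larger mean share of their change in bond order that the two forming and breaking bonds have made at the transition state.

In this pair the lower barrier goes with the lower reaction energy between the minima at the two ends of the path.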